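`CC(=O)OCc1ccc[c:9]([C:1](=O)[N:2]=[N+:7]=[N-:6])c1`

Start with what hangs on the reacting atoms. The carbonyl carbon C1 carries its oxygen, the azide nitrogen N2 and the ring carbon C9, so this is an acyl azide attached straight to a benzene ring. N2 is bonded to C1 and N7 and carries nothing else. N7 bears the formal plus charge and the end nitrogen N6 bears the formal minus charge. C9 has a ring carbon on each side, and each of those two neighbours carries a hydrogen. The ring has six carbons and two substituents. The second substituent is an acetoxymethyl group, a methylene carrying an acetate ester, and it stands meta to C9, with one ring carbon between the two positions. Written out with labels, the step runs `CC(=O)OCc1ccc[c:9]([C:1](=O)[N:2]=[N+:7]=[N-:6])c1>>CC(=O)OCc1ccc[c:9]([N:2]=[C:1]=O)c1.[N:7]#[N:6]`.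

The step drawn here, read from left to right, is a Curtius rearrangement.

One molecule goes in and two come out: the isocyanate `CC(=O)OCc1ccc[c:9]([N:2]=[C:1]=O)c1` and dinitrogen `[N:7]#[N:6]`. The arrow has no reagent on it, and every atom on the left is found again on the right. Three bonds are made or broken between the labelled atoms. C9-N2 forms, and the ring carbon ends up on nitrogen. C9-C1 breaks, and the ring parts from the carbonyl carbon. N2-N7 breaks, and the two end nitrogens leave the molecule. Two further bonds stay in place and change their order. C1-N2 rises to a double bond, and C1 then has a double bond to N2 and another to its oxygen. N7 and N6, drawn with a double bond in the azide, leave with a triple bond between them, and their formal charges are gone from the products.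

It helps to keep the books atom by atom. N2 starts with C1 and N7 as its partners and finishes with C1 and C9. C1 starts with C9, N2 and its oxygen and finishes with N2 and its oxygen alone. C9 keeps its two ring bonds and trades C1 for N2 as its third partner. Seen from the ring, C1 and N2 swap places in the chain. The acetoxymethyl group, with its ester and its methylene, is drawn the same on both sides of the arrow.

At B3LYP-D3(BJ)/def2-SVP in the gas phase: electronic energies, counted from the minimum at the reactant end of the path; a bond's progress is the share made of its change in Wiberg bond order between the path's two ends. 40.9 kcal/mol up to the saddle point, -46.2 kcal/mol from end to end of the path. The saddle point has C9-N2 at 2.12 Å (bond order 0.18), C9-C1 at 1.56 Å (bond order 0.80) and N2-N7 at 1.76 Å (bond order 0.52). At the saddle point the three forming and breaking bonds have come 34% of their way on the mean; its class, 205 steps computed alike, has a median of 34%, with eight of ten from 33% to 36%: this step lies at that median. Halved at the median of their reaction energies, -47.6 kcal/mol, these steps show a median of 35% at the saddle points of the more downhill half and of 34% in the other half: within a point of each other: in this class the two halves do not part; this step is of the less downhill half. Beside two other classes computed alike, from the most downhill on, each with its median reaction energy and the median of how far the bonds have come at its saddle points: this step's own class, 205 steps: -47.6 kcal/mol, 34%; 32 steps of the kind a 1,3-shift of boron from carbon to oxygen in an alpha-boryl ketone: -14.0 kcal/mol, 52%; 485 steps of the kind a cheletropic loss of sulfur dioxide from a 3-sulfolene to a diene: +1.0 kcal/mol, 54%. A next step of this step's class has 2 points to allow for around the class's median: eight of ten or more of its steps keep within that. With the geometries unchanged, a better level, ωB97M-V/def2-TZVP, gives this step a barrier of 31.8 kcal/mol and a reaction energy of -54.1 kcal/mol. At ωB97M-V/def2-TZVP the median reaction energy for this step's class would be about -56 kcal/mol in place of -47.6 kcal/mol. At ωB97M-V/def2-TZVP the median reaction energy for the cheletropic loss of sulfur dioxide from a 3-sulfolene to a diene would be about +14 kcal/mol in place of +1.0 kcal/mol.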